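The question is which bonds change in the step `C/[C:7](=[N:6]\N)[C@@:3](C)(O)[NH2:5]>>C[C@@:7]1([NH2:5])[N:6](N)[C@@:3]1(C)O`, and what barrier the calculation gives for it. The reactant is a hydrazone. C7, its imine carbon, carries a methyl group and is double-bonded to N6, and N6 carries an amino group of its own. Next to C7 stands C3, a saturated carbon with four different groups: a methyl group, a hydroxyl group, the amino group of N5, and C7 itself. N5 keeps its two hydrogens and is bonded to C3 alone. Neither side of the reaction carries a formal charge, and every atom of the reactant is found again in the product, so the step is an isomerisation with one molecule going in and one coming out.

The steps of its class are taken from two public data sets and computed anew: those in which the same pattern of bonds between the same elements forms, breaks and changes in order.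

The answer to the first part is an exchange of two nitrogens between two carbons. The C3-N5 bond breaks and the C7-N5 bond forms, which hands the amino group of N5 from C3 to C7. The C3-N6 bond forms, and the C7-N6 double bond drops to a single bond. That makes two bonds formed and one broken, with one further bond reduced in order. The carbon-carbon bond stays in place, as do the nitrogen-nitrogen bond, the hydroxyl group and both methyl groups. At the saddle point the reacting atoms C3, N5, C7 and N6 form a ring of four atoms. The product is an aziridine, with a new ring of three atoms made up of C3, C7 and N6. In it C7 bears the amino group of N5 beside its methyl group, and C3 holds N6 in place of N5.

The geometries come from B3LYP-D3(BJ)/def2-SVP; the barriers, electronic energies in the gas phase, count from the minimum at the reactant end of the path. Between M06-2X/def2-TZVP and ωB97M-V/def2-TZVP this step's barrier moves by -2.3 kcal/mol: from 78.4 kcal/mol to 76.1 kcal/mol. That move has a median of -0.8 kcal/mol in its class (101 steps computed alike) and runs from -1.9 kcal/mol to +0.4 kcal/mol in eight of ten: this step lies under the lower end of that span. In eight of ten or more of these steps the class's median, added to the barrier at M06-2X/def2-TZVP, gave the barrier at ωB97M-V/def2-TZVP to within 1.2 kcal/mol: on a next step of the class computed alike allow for that much. For this step the sum is 77.6 kcal/mol and the barrier at ωB97M-V/def2-TZVP 76.1 kcal/mol: 1.5 kcal/mol apart, outside the allowance; with nothing added the two barriers lie 2.3 kcal/mol apart; this step is one of the 101 steps counted.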